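`C[Si](C)(C)O[C@H]1C[C@H:2]2[CH:5]=[N:6][C@@H:1]1[N:9]=[N:4]2>>C[Si](C)(C)O[C@H]1C[CH:2]=[CH:5][N:6]=[CH:1]1.[N:4]#[N:9]`

`C1C[C@H:1]2[N:9]=[N:4][C@@H:2]1[CH:5]=[N:6]2>>C1C[CH:1]=[N:6][CH:5]=[CH:2]1.[N:4]#[N:9]`

One class holds both reactions shown: taken from left to right as drawn, either one is a retro-Diels-Alder loss of dinitrogen from the bridged adduct of an azine and an alkene or allene.

One group separates the two structures: the trimethylsiloxy member carries a trimethylsiloxy group on a ring carbon where the hydrogen member carries a hydrogen. The left-hand side of each reaction is a single bridged bicyclic molecule. Its bridgehead carbons, C1 and C2, are joined by three bridges of two atoms: N9 and N4 with a nitrogen-nitrogen double bond, N6 and C5 with a carbon-nitrogen double bond, and two saturated carbons. The right-hand side holds two molecules: dinitrogen and a six-membered ring with one nitrogen atom. In both reactions, C2-N4 and N9-C1 break. N4-N9 becomes the triple bond of dinitrogen. C1-N6 and C2-C5 each rise to a double bond, and N6-C5 drops to a single bond. In the trimethylsiloxy member, the oxygen of the group is bonded to the saturated carbon attached to C1, which places the group next to C1, on an atom whose bonds stay as drawn. A methylene carbon stands between that carbon and C2. On the right-hand side, the group's carbon is still bonded to C1 and to the methylene carbon, which is bonded to C2.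

For both members the reaction energy is taken between the separate, relaxed molecules of the two sides, right-hand side less left-hand side; gas phase and electronic energy are common to the four reaction energies; reactants and products keep the structures optimised at B3LYP-D3(BJ)/def2-SVP, at whichever level their energy is computed; lower means further towards the negative; at 1.0 kcal/mol or less apart, two reaction energies are too close to call.

The reaction energies at B3LYP-D3(BJ)/def2-SVP are -29.4 kcal/mol (the trimethylsiloxy member) and -30.2 kcal/mol (the hydrogen member): a difference of 0.8 kcal/mol, too close to call.

The trimethylsiloxy member's reaction energy at B3LYP-D3(BJ)/def2-TZVP amounts to -36.6 kcal/mol, the hydrogen member's to -35.5 kcal/mol, so that the trimethylsiloxy member lies 1.1 kcal/mol lower.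

Subtracting the trimethylsiloxy member's reaction energy from the hydrogen member's gives the energy of a formal exchange: the hydrogen member's reaction forwards, the trimethylsiloxy member's backwards.

The shifts from B3LYP-D3(BJ)/def2-SVP to B3LYP-D3(BJ)/def2-TZVP are -7.2 kcal/mol (the trimethylsiloxy member) and -5.3 kcal/mol (the hydrogen member): the difference goes from -0.8 kcal/mol to +1.1 kcal/mol, a change of 1.9 kcal/mol.

For 416 counted pairs from 385 reactions of the class, 0.2 kcal/mol is the median size of a difference's change, 5.7 kcal/mol that of a reaction energy's shift; in eight pairs out of ten the change is 0.5 kcal/mol or less; a lower member is named at B3LYP-D3(BJ)/def2-SVP in 191 pairs; at B3LYP-D3(BJ)/def2-TZVP that member stays lower in 182, gives way in none, and the call is too close in 9; the pairs counted for the class include this pair.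

For a pair of the class that was not counted, the difference at B3LYP-D3(BJ)/def2-SVP serves as the estimate at B3LYP-D3(BJ)/def2-TZVP, to within 0.5 kcal/mol eight times out of ten; the ranking is kept in 182 of 191 ranked pairs; single reaction energies are shifted at least twice as much, 5.7 kcal/mol against 0.2 kcal/mol in the median; whether either level is right in itself, these counts do not say.

This pair: a change of 1.9 kcal/mol in the difference, outside the 0.5 kcal/mol that covers eight pairs in ten; and a ranking is possible at B3LYP-D3(BJ)/def2-TZVP (the trimethylsiloxy member lower) but not at B3LYP-D3(BJ)/def2-SVP.

How often such an estimate holds was counted on some computed cases of the class; for further cases it may hold less often.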